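Start with what is drawn: `Fc1ccccc1[C:8]1=[C:5](C(F)(F)F)[C@@H:4]2CC[C@H:3]1[C:6]2=[O:9]>>[O+:9]#[C-:6].Fc1ccccc1[C:8]1=[CH:3]CC[CH:4]=[C:5]1C(F)(F)F`. C6 carries O9 as a ketone and bridges the two ring carbons C3 and C4. C3 is bonded to C8, which bears a fluorophenyl ring with its fluorine on the carbon next to the point of attachment. C4 is bonded to C5, which bears the trifluoromethyl group. C8 and C5 are joined by the double bond of the reactant, and two methylene groups complete the link between C3 and C4. Each substituted carbon therefore stands one bond away from a carbon that loses C6.

The step drawn here, read from left to right, is a cheletropic loss of carbon monoxide from a cyclic ketone to a diene.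

What has to change? C3-C6 and C4-C6 break, and C6 leaves with O9. C3-C8 rises to a double bond, C5-C4 rises to a double bond, C6-O9 rises to a triple bond, and C8-C5 drops to a single bond. That much is bookkeeping of the two ends. The drawing leaves two things open: how high is the saddle point between those ends, and what exactly does that height mean? One saddle point can carry several correct numbers, so a sceptic asks for the terms before accepting any figure. Which energy, counted from where, by which method?

The setting, unless another is named: electronic energy, ωB97M-V/def2-TZVP//B3LYP-D3(BJ)/def2-SVP, the gas phase, with a barrier measured from the reactant at its lowest located minimum. Held to those terms, the climb to the saddle point comes out as a barrier of 38.9 kcal/mol at ωB97M-V/def2-TZVP//B3LYP-D3(BJ)/def2-SVP in the gas phase, in electronic energy, above the reactant at its lowest located minimum.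

Does that figure belong to the saddle point alone, or to the method as well? To test this, the structures stay fixed and the energy evaluation is the one thing that changes. Side by side, with the saddle point and the minima on both sides kept as optimised at B3LYP-D3(BJ)/def2-SVP, the barrier in electronic energy above the reactant at its lowest located minimum in the gas phase comes to 36.3 kcal/mol at B3LYP-D3(BJ)/def2-SVP, 36.4 kcal/mol at B3LYP/6-31G(d), 33.5 kcal/mol at B3LYP-D3(BJ)/def2-TZVP, 43.0 kcal/mol at PBE0-D3(BJ)/def2-SVP and 38.9 kcal/mol at ωB97M-V/def2-TZVP.

What has to be known next is how each value stands against the level that supplied the geometries. For the first pairing, from B3LYP-D3(BJ)/def2-SVP to B3LYP/6-31G(d)//B3LYP-D3(BJ)/def2-SVP the barrier, counted from the reactant at its lowest located minimum, moves by 0.1 kcal/mol: the two values count as about the same; both barriers are in electronic energy in the gas phase. For the second, from B3LYP-D3(BJ)/def2-SVP to B3LYP-D3(BJ)/def2-TZVP//B3LYP-D3(BJ)/def2-SVP the barrier, counted from the reactant at its lowest located minimum, falls by 2.8 kcal/mol; both barriers are in electronic energy in the gas phase. For the third, from B3LYP-D3(BJ)/def2-SVP to PBE0-D3(BJ)/def2-SVP//B3LYP-D3(BJ)/def2-SVP the barrier, counted from the reactant at its lowest located minimum, rises by 6.7 kcal/mol; both barriers are in electronic energy in the gas phase.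

Where does the step lead? The path ends at carbon monoxide and the diene `Fc1ccccc1C1=CCCC=C1C(F)(F)F`, and the energy of that end is a separate question from the barrier. The calculation finds an 8.7 kcal/mol reaction energy at B3LYP-D3(BJ)/def2-SVP in the gas phase, in electronic energy, between the minima at the two ends of the path. The path also shows a 6.1 kcal/mol reaction energy at ωB97M-V/def2-TZVP//B3LYP-D3(BJ)/def2-SVP in the gas phase, in electronic energy, between the minima at the two ends of the path.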